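`CC(C)(C(F)(F)F)[C:9]#[CH:8].C1CO[BH:3]O1`

The alkyne carbon C9 carries a quaternary carbon with two methyl groups and a trifluoromethyl group, while its partner C8 is a terminal carbon with one hydrogen. The boron atom B3 stands in a five-membered ring between two oxygen atoms and bears the hydrogen H3. The reaction as drawn is `CC(C)(C(F)(F)F)[C:9]#[CH:8].C1CO[BH:3]O1>>CC(C)(C(F)(F)F)[C:9](=[CH2:8])[B:3]1OCCO1`. The step drawn here, read from left to right, is a hydroboration of an alkyne by a free monomeric borane, boron and hydrogen adding to one side over four centres. Two bonds form, C9-B3 and C8-H3, and one breaks, B3-H3.

The forecaster reasoned that the two ring oxygen atoms would donate lone-pair density into the empty boron orbital. It reasoned that boron would then be a weaker electrophile and that the barrier would go up. The forecaster thought the trifluoromethyl group would add to the barrier through its inductive pull. The forecaster expected the quaternary group at C9 to add to it as well by standing in the way of the boron ring. The forecaster judged the whole exchange of bonds to be strongly exothermic. It thought the withdrawing substituent and the group beside boron would trim that release.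

Energies are given in electronic energy at ωB97M-V/def2-TZVP//B3LYP-D3(BJ)/def2-SVP in the gas phase, unless something else is named, and a barrier is counted from the separated molecules. For the transition state of this step, the calculation gives a barrier in electronic energy above the separated molecules at ωB97M-V/def2-TZVP//B3LYP-D3(BJ)/def2-SVP in the gas phase that comes to 32.8 kcal/mol. Concerning this height, the blind forecast of 32.0 kcal/mol for the barrier in electronic energy above the separated molecules at ωB97M-V/def2-TZVP//B3LYP-D3(BJ)/def2-SVP in the gas phase lies 0.8 kcal/mol under the calculated value and counts as a hit.

That number is one of several for the same saddle point. The first correction yields a barrier in electronic energy with zero-point energy above the separated molecules at ωB97M-V/def2-TZVP//B3LYP-D3(BJ)/def2-SVP in the gas phase that comes to 32.9 kcal/mol. The enthalpy of activation is the difference in enthalpy between the transition state and the starting molecules, that is, the electronic energy plus the zero-point and thermal terms. For this step the calculation has a barrier in enthalpy above the separated molecules at ωB97M-V/def2-TZVP//B3LYP-D3(BJ)/def2-SVP in the gas phase that comes to 32.5 kcal/mol. In free energy, the saddle point stands behind a barrier in free energy (harmonic, 1 atm) above the separated molecules at ωB97M-V/def2-TZVP//B3LYP-D3(BJ)/def2-SVP in the gas phase that comes to 45.5 kcal/mol. The treatment of the low modes gives a barrier in free energy (low modes after Grimme, 1 atm) above the separated molecules at ωB97M-V/def2-TZVP//B3LYP-D3(BJ)/def2-SVP in the gas phase that comes to 45.9 kcal/mol. A change of standard state gives a barrier in free energy (harmonic, 1 M) above the separated molecules at ωB97M-V/def2-TZVP//B3LYP-D3(BJ)/def2-SVP in the gas phase that comes to 43.6 kcal/mol. The low-mode treatment at that standard state gives a barrier in free energy (low modes after Grimme, 1 M) above the separated molecules at ωB97M-V/def2-TZVP//B3LYP-D3(BJ)/def2-SVP in the gas phase that comes to 44.0 kcal/mol.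

So far every count began at the separated molecules. A second starting point is the complex of the two partners, the minimum at the reactant end of the path. That minimum gives a barrier in electronic energy above the complex of the two partners at ωB97M-V/def2-TZVP//B3LYP-D3(BJ)/def2-SVP in the gas phase that comes to 35.9 kcal/mol. In free energy, the same minimum gives a barrier in free energy (harmonic, 1 atm) above the complex of the two partners at ωB97M-V/def2-TZVP//B3LYP-D3(BJ)/def2-SVP in the gas phase that comes to 38.8 kcal/mol. Counted from the complex of the two partners the barrier in electronic energy at B3LYP-D3(BJ)/def2-SVP in the gas phase is 4.7 kcal/mol higher than counted from the separated molecules. The depth of the complex is no sharp number here: in a double-zeta basis close partners borrow each other's basis functions, and that lowers both the complex and the transition state by a few kcal/mol against the separated molecules.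

Where does the step lead? The path shows a reaction energy of -45.3 kcal/mol in electronic energy between the minima at the two ends of the path at ωB97M-V/def2-TZVP//B3LYP-D3(BJ)/def2-SVP in the gas phase. The same path has a reaction energy of -47.6 kcal/mol in electronic energy between the minima at the two ends of the path at B3LYP-D3(BJ)/def2-SVP in the gas phase. The two sides show a reaction energy of -48.4 kcal/mol in electronic energy between the separate, relaxed molecules of the two sides at ωB97M-V/def2-TZVP//B3LYP-D3(BJ)/def2-SVP in the gas phase. The blind forecast of -38.0 kcal/mol for the reaction energy in electronic energy between the separate, relaxed molecules of the two sides at ωB97M-V/def2-TZVP//B3LYP-D3(BJ)/def2-SVP in the gas phase lies 10.4 kcal/mol over the calculated value.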